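Question: which bonds change between which atoms in `[H]/N=C(/C[CH2:8][CH2:3][OH:4])[CH:5]=[O:6]>>[O:4]=[CH2:3].[H]/N=C1/C[CH2:8][CH:5]1[OH:6]`, and where does the barrier of this step stand among its like?

The steps of one class all share one pattern of changing bonds between the same elements; in this step a carbon-carbon bond forms, a hydrogen-oxygen bond forms, a carbon-carbon bond breaks, a hydrogen-oxygen bond breaks, a carbon-oxygen single bond becomes a double bond and a carbon-oxygen double bond becomes a single bond; the members are steps that start from one molecule, taken from two public data sets and computed anew. Membership goes by the changing bonds and by which of them share an atom, not by what else the molecule bears; the largest member has 10 non-hydrogen atoms.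

Answer: the reactant is an open chain. C5 is an aldehyde carbon: it bears one hydrogen, is double-bonded to O6, and is joined to the carbon of an imine group. From that imine carbon a methylene leads to C8, itself a methylene, and C8 is joined to C3, also a methylene. C3 carries O4, and O4 bears H4 as the hydroxyl group at the end of the chain. The reacting atoms are H4, O4, C3, C8, C5 and O6, and at the saddle point they form a ring of six. O4-H4 breaks and O6-H4 forms. C3-C8 breaks and C8-C5 forms. C3-O4 rises to a double bond, and C5-O6 drops to a single bond. Two products result. C3 and O4 leave as formaldehyde, with two hydrogens on C3. The other product holds a new four-membered carbon ring, closed by C8-C5 and containing the imine carbon; C5 now bears a hydroxyl group, O6 with the former H4, and one hydrogen.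

One level throughout, B3LYP-D3(BJ)/def2-SVP, gas phase, geometries and harmonic frequencies included; in this class one molecule passes through the saddle point; each barrier is taken from the minimum at the reactant end of the path. A barrier with zero-point energy is the electronic barrier plus the change in the energy that vibrations retain at absolute zero. This step has an electronic barrier of 72.0 kcal/mol; with zero-point energy it stands at 67.2 kcal/mol: a correction of -4.8 kcal/mol. Among 162 steps of this class the correction runs from -4.6 kcal/mol to -2.2 kcal/mol in four cases of five, with -3.3 kcal/mol as its median; the step told here lies under that range. To estimate a further step of this class, take 3.3 kcal/mol off its electronic barrier and expect to be within 1.3 kcal/mol, as for at least four in five counted steps. Here: 72.0 kcal/mol less 3.3 kcal/mol leaves 68.7 kcal/mol, against 67.2 kcal/mol computed: 1.5 kcal/mol apart, outside the margin.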